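Look at the reactant as it is drawn, `CC(C)(C[CH2:2]O)[C:3](=O)[OH:9]`, and ask what sits on the reacting atoms. C2 is a saturated carbon that carries a hydroxyl group and the hydrogen H2. C3 is the carbon of a carboxylic acid group, double-bonded to one oxygen and single-bonded to the hydroxyl oxygen O9. Between the two stand a methylene group and a quaternary carbon with two methyl groups.

Which bonds have to change? The products are `CC1(C)C[CH:2](O)[C:3]1=O` and water, `[OH2:9]`. C2-C3 forms and closes a four-membered ring that holds a ketone. O9-H2 forms as well. C2-H2 breaks, and C3-O9 breaks. The four reacting atoms, C2, H2, O9 and C3, make up a ring of four at the saddle point.

What would you expect from the structures alone? A forecaster who saw only the drawings expected a costly step. The forecaster reasoned that handing a hydrogen from a saturated carbon to an oxygen within four centres would force poor angles. It reasoned that the small ketone ring should make itself felt at the saddle point. The forecaster judged the acid hydroxyl to be a poor leaving group without activation. The forecaster thought that the hydroxyl group on C2 and the polarity at C3 would help a little. For the hydrogen, the forecaster expected the bond to carbon to be stretched while the new bond to oxygen would still be long. It reasoned that the oxygen should become a good acceptor only as its bond to C3 loosens. The forecaster concluded that C2-H2 would be further along than O9-H2.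

Now the saddle point itself. How long are the four bonds there? The calculation gives C2-C3 at 2.13 Å and O9-H2 at 1.21 Å and C2-H2 at 1.49 Å and C3-O9 at 1.90 Å at the transition state. On the breaking bond to hydrogen: the forecast of 1.40 Å for C2-H2 is 0.09 Å shorter than the calculated value and counts as a hit. On the forming bond to hydrogen: the forecast of 1.25 Å for O9-H2 is 0.04 Å longer than the calculated value and counts as a hit.

Lengths of different kinds of bond are awkward to set side by side, and you need a common measure. A word on that measure: by bond order is meant the Wiberg bond order in the IAO basis, by charge the IAO charge, at B3LYP-D3(BJ)/def2-SVP on the data set's geometries. On the two bonds to hydrogen: C2-H2 has made 65% of its change in bond order at the transition state, and O9-H2 has made 48% of its change in bond order. On these two changing bonds: the blind forecast that C2-H2 would be further along than O9-H2 at the transition state has the numbers leaning in its favour: they put C2-H2 ahead, though not by enough on every measure for a firm call. What about the ring-closing bond? The calculation gives a C2-C3 bond order of 0.30 at the transition state, and C2-C3 has made 32% of its change in bond order. Beside the carbon-hydrogen bond, at the transition state, C2-H2 is further along than C2-C3. The bond to the leaving oxygen shows a C3-O9 bond order of 0.40 at the transition state, and C3-O9 is further along than C2-C3 at the transition state. Where does the saddle point stand between the two sides? Over all four bonds, on average the four forming and breaking bonds stand at 52% of their change in bond order at the transition state, and the transition state is central.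

How is the charge spread over the four-membered ring? The calculation gives H2 with a charge of 0.28 e at the transition state and O9 with a charge of -0.64 e. The two carbons appear as C2 with a charge of -0.11 e and C3 with a charge of 0.43 e.

Only now do you need energies, and a convention comes with them: the level is B3LYP-D3/TZVP in the gas phase and the energies are given in electronic energy, unless something else is named; a barrier is counted from the reactant as the data set optimised it on its own. The energies are the RGD1 data set's own, at B3LYP-D3/TZVP; the set assigned the saddle point to this reaction with a trained classifier and reports no path followed from it at a DFT level; bond orders and charges are ours, at B3LYP-D3(BJ)/def2-SVP on the data set's geometries. How high is the climb? The calculation gives a barrier of 85.6 kcal/mol in electronic energy at B3LYP-D3/TZVP in the gas phase (above the reactant as the data set optimised it on its own). On the height: the blind forecast of 70.0 kcal/mol for the barrier in electronic energy at B3LYP-D3/TZVP in the gas phase (above the reactant as the data set optimised it on its own) lies 15.6 kcal/mol under the calculated value. How do the two sides compare? The calculation gives a 34.1 kcal/mol reaction energy in electronic energy at B3LYP-D3/TZVP in the gas phase (between the molecules of the two sides, each as the data set optimised it on its own). And the way back, from the ketone and water? For that direction the calculation gives a reverse barrier in electronic energy at B3LYP-D3/TZVP in the gas phase (above the separate products, each as the data set optimised it on its own) that comes to 51.5 kcal/mol.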